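Which bonds have to be made and which broken between the labelled atoms of `CCC[C:1]#[N+:6][S-:2].C[C:5]#[C:4]C=O>>CCC[c:1]1[n:6][s:2][c:4](C=O)[c:5]1C`, and what stands at those atoms?

The step drawn here, read from left to right, is a 1,3-dipolar cycloaddition of a nitrile sulfide to an alkyne.

Two bonds have to be made, C1-C5 and S2-C4, and no pair of bonded atoms comes apart. On the left stands the nitrile sulfide, with a propyl chain on C1. C1 is triply bonded to N6, which carries a formal positive charge, and N6 is bonded to S2, which carries a formal negative charge and has no other neighbour. Beside it stands the alkyne, an aldehyde in which C5 and C4 are triply bonded; C5 bears a methyl group and C4 bears the aldehyde group. C1-C5 joins the propyl-bearing carbon to the methyl-bearing carbon, and S2-C4 joins the terminal sulfur to the aldehyde-bearing carbon. The right side is one molecule, an isothiazole: a neutral five-membered ring of three carbons, one nitrogen and one sulfur. C1-N6 and C5-C4, triple as drawn on the left, are ring bonds on the right, and the formal charges on N6 and S2 are gone.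

A reaction energy is the difference between the separate, relaxed molecules of the two sides; electronic energies in the gas phase are used throughout; one set of geometries, optimised at B3LYP-D3(BJ)/def2-SVP, serves both levels. This step's reaction energy reads -71.1 kcal/mol at B3LYP/def2-SVP and -80.6 kcal/mol at B3LYP-D3(BJ)/def2-SVP; that is a shift of -9.5 kcal/mol. Within the class, over 396 counted steps, the same change of level shifts the reaction energy by -8.8 kcal/mol in the median, by -10.6 kcal/mol to -7.0 kcal/mol in eight of ten; this step, one of those counted, lies inside that span. For a further step of this class, the estimate of the reaction energy at B3LYP-D3(BJ)/def2-SVP is the value at B3LYP/def2-SVP less 8.8 kcal/mol, usually to within 1.8 kcal/mol, that span's farthest reach from its median; the margin tells how well the one level can stand in for the other in this class, not how accurate either is. For this step the rule yields -71.1 kcal/mol less 8.8 kcal/mol, that is -79.9 kcal/mol; at B3LYP-D3(BJ)/def2-SVP the calculation gives -80.6 kcal/mol, 0.7 kcal/mol away, inside the margin.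

How often such an estimate holds was counted on some computed cases of the class; for further cases it may hold less often.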